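`[Pd+:6]([c:3]1cc(N2CCNCC2)cc(c1C(Nc1ncc2nc(cn2c1)C)=O)F)(<-[P:1](C)(C)c1ccccc1)<-[OH:4][B-:5]1(OCCO1)[c:2]1ccc(F)cc1`

I start at the metal. Palladium holds an aryl ring through C3, a phosphine through P1 and the boronate oxygen O4, and it carries a positive charge. Here is the step: `[Pd+:6]([c:3]1cc(N2CCNCC2)cc(c1C(Nc1ncc2nc(cn2c1)C)=O)F)(<-[P:1](C)(C)c1ccccc1)<-[OH:4][B-:5]1(OCCO1)[c:2]1ccc(F)cc1>>[Pd:6]([c:3]1c(C(=O)Nc2ncc3nc(C)cn3c2)c(F)cc(N2CCNCC2)c1)(<-[OH:4][B:5]1OCCO1)(<-[P:1](c1ccccc1)(C)C)[c:2]1ccc(cc1)F`. The phosphine is dimethylphenylphosphine, bound through P1. The ring on C3 bears an amide, a fluorine and a piperazine, and the amide nitrogen leads to a fused ring system with a methyl group. Next I look at boron. B5 carries a negative charge and holds O4, a glycol ester ring and a fluorophenyl group through C2. C2 already touches Pd6 at the start, though the drawing shows no bond between the two. The step is an aryl transfer from boron to palladium (a transmetalation). C2 leaves B5 for Pd6. The source of both energies and geometries is a neural network potential, OrbMol v2.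

The forecaster read the ring of palladium, O4, B5 and C2 as preorganised, with little reorganisation ahead. The tetrahedral anionic boron made its bond to the fluorophenyl electron-rich and polarised toward C2, and the cationic metal was expected to pull that carbon across, while the para fluorine took only a little from its nucleophilicity. The glycol ester oxygens and O4 were thought to stabilise the emerging boron centre, which made the cleavage favourable. The forecaster put the main cost in the strain of that ring and in the rotation of the fluorophenyl plane, which had to turn its sigma lobe rather than its pi face toward palladium. The strong phosphine opposite C2 was taken to keep the forming bond fairly long and weak, and the meta fluorine and ortho amide on the C3 aryl to add only slight crowding. From this the forecaster settled on a modest barrier from a strongly preassociated start, with a saddle point somewhat late in metal-carbon contact: the forming bond nearly made, the breaking bond only partly stretched.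

Now the calculation. The potential approximates ωB97M-V with def2-TZVPD. I take the energies first. Counting starts at the starting minimum, in gas-phase electronic energy. I find a saddle point 11.6 kcal/mol above the start. The barrier belongs to a single starting conformer. On the barrier the forecaster named 10.0 kcal/mol, which is 1.6 kcal/mol too low. The end minus the start comes to 0.2 kcal/mol, and the two count as level.

Now the bonds that change. In the starting form Pd6-C2 is 2.36 Å, at the top of the barrier 2.15 Å, in the final form 2.05 Å. The forecast of 2.22 Å for the forming bond at the saddle point was 0.07 Å too long. C2-B5 passes from 1.65 Å in the starting form to 2.05 Å at the top of the barrier. For the breaking bond at the transition state the forecast stood at 1.86 Å, 0.19 Å too short. I check the rest of the ring. B5-O4 runs from 1.53 Å in the starting form to 1.45 Å at the top of the barrier and to 1.39 Å in the final form. The angle C2-Pd6-O4 is 66° in the starting form, 79° at the top of the barrier and 93° in the final form. The sum of the three oxygen-boron-oxygen angles at B5 moves from 329° through 344° at the top of the barrier to 360°. Then I check the metal's surroundings. In the starting form Pd6-C3 is 1.98 Å, at the top of the barrier 1.99 Å, in the final form 1.99 Å. At the top of the barrier C2 stands opposite P1, and O4 opposite C3. The angle P1-Pd6-C2 runs from 178° at the top of the barrier to 176° in the final form. No further arrangement of the groups round palladium was computed.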